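`CC(C)(C)[C:4](=[CH2:1])[CH2:2][N+:6](C)(C)[O-:9]`

Each reactant has a methylene end, C1, double-bonded to C4, and C4 is joined to C2. C2 carries N6, a positively charged nitrogen with two methyl groups and the negatively charged oxygen O9. In `[CH2:1]=[C:4]([CH2:2][N+:6](C)(C)[O-:9])C(C)(C)C` a tert-butyl group sits on C4, and in `C=C(C[N+](C)(C)[O-])C(=O)OCC` an ethoxycarbonyl group. Those two groups are the whole difference.

In the step, C1-O9 forms, C2-N6 breaks, C4-C2 rises to a double bond and C1-C4 drops to a single bond. The varied group stands on C4, next to C1 and C2, and C4 keeps the same three neighbours.

What should such a group do to the barrier? The forecaster pictured the oxygen delivering electron density into the allyl unit, with partial anionic character spread over C1, C4 and C2. It reasoned that a group on C4 able to accept that density through conjugation would stabilise the transition state more than the reactant, a premise that is sound for Michael-like attack at C1 but wrong for allyl-anion charge, which sits on the end carbons. On that premise, the forecaster expected the ester group to accept the density through its carbonyl. It thought the tert-butyl group would act as a weak donor with no such acceptor ability. The forecaster concluded that the ethoxycarbonyl member would have the lower barrier and guessed the width of the gap.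

Unless something else is named, an energy here is an electronic energy at ωB97M-V/def2-TZVP on geometries from B3LYP-D3(BJ)/def2-SVP in the gas phase, and a barrier is counted from the reactant at its lowest located minimum. On the direction of the effect, the blind forecast that the ethoxycarbonyl member would have the lower barrier holds: the barrier in electronic energy above the reactant at its lowest located minimum at ωB97M-V/def2-TZVP//B3LYP-D3(BJ)/def2-SVP in the gas phase for the tert-butyl member, 23.9 kcal/mol, is higher than that for the ethoxycarbonyl member, 16.8 kcal/mol. The blind forecast of 3.0 kcal/mol for the gap by which the ethoxycarbonyl member would lie below the other, both barriers taken in electronic energy above the reactant at its lowest located minimum at ωB97M-V/def2-TZVP//B3LYP-D3(BJ)/def2-SVP in the gas phase, came out 4.1 kcal/mol too small.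

In the calculation, the barrier in electronic energy above the reactant at its lowest located minimum at ωB97M-V/def2-TZVP//B3LYP-D3(BJ)/def2-SVP in the gas phase of the ethoxycarbonyl member lies 7.1 kcal/mol below that of the tert-butyl member. Beside these barriers stands a second pair, where the barrier in electronic energy above the reactant at its lowest located minimum at B3LYP-D3(BJ)/def2-SVP in the gas phase for the ethoxycarbonyl member, 9.7 kcal/mol, is lower than that for the tert-butyl member, 14.3 kcal/mol.

What happens at the two transition states? The charges are IAO charges and the bond orders are of Wiberg's kind, in the IAO basis, at B3LYP-D3(BJ)/def2-SVP. The bond to ask about next is C1-O9, and the share of its change in bond order that C1-O9 has made at the transition state of the ethoxycarbonyl member, 41%, is larger than that at the transition state of the tert-butyl member, 29%. Then comes C2-N6, where the share of its change in bond order that C2-N6 has made at the transition state of the ethoxycarbonyl member, 44%, is smaller than that at the transition state of the tert-butyl member, 61%.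

Each member has its own balance of the two bonds. C2-N6 is further along than C1-O9 at the transition state of the tert-butyl member, and at the transition state of the ethoxycarbonyl member, C2-N6 and C1-O9 are about equally far along. Along the path, the transition state is central in both members.

The charges come next. On the two end carbons, the charge on C1 at the transition state of the ethoxycarbonyl member, -0.12 e, is more positive than that at the transition state of the tert-butyl member, -0.20 e, and the charge on C2 at the transition state of the ethoxycarbonyl member, -0.19 e, is more positive than that at the transition state of the tert-butyl member, -0.26 e. At the nitrogen and the oxygen, the two members are about the same in the charge on N6 and the charge on O9, all at the transition state.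

Where does the step end? On the computed energies, the reaction energy in electronic energy between the separate, relaxed molecules of the two sides at ωB97M-V/def2-TZVP//B3LYP-D3(BJ)/def2-SVP in the gas phase for the ethoxycarbonyl member, -10.7 kcal/mol, is higher than that for the tert-butyl member, -12.5 kcal/mol.

Does the share of change in C2-N6 go along with the barrier?

In this pair the lower barrier in electronic energy above the reactant at its lowest located minimum at ωB97M-V/def2-TZVP//B3LYP-D3(BJ)/def2-SVP in the gas phase goes with the smaller share of its change in bond order that C2-N6 has made at the transition state.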